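The groups next to the metal come first, and I want them in view before anything else. I draw the step. `[Au+:1]<-1(<-[P:3](C)(C)C)<-[C:5](c2cn(c(=O)cc2[NH2:2])[C@H]2c3cc(C#N)ccc3OC([C@H]2O)(C)C)#[C:4]1C>>[Au:1](<-[P:3](C)(C)C)[C:5]1=[C:4]([NH2+:2]c2cc(=O)n([C@@H]3[C@@H](C(Oc4c3cc(C#N)cc4)(C)C)O)cc12)C`. Behind the geometries and energies stands a neural network potential named OrbMol v2. At the start Au1 holds trimethylphosphine. The other partner on Au1 is an alkyne, C5-C4, held side-on. I read its ends. C4 carries a methyl group. C5 sits on a pyridone ring. On the ring carbon beside that attachment I find the amino group, N2. The ring nitrogen of the pyridone carries a saturated carbon of a fused bicycle: a benzene ring with a nitrile, joined through oxygen to a pyran ring that bears a hydroxyl group and a pair of methyl groups. I set that far end aside, as it takes no part in the drawn change.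

The step is the attack of an ortho heteroatom on an aryl alkyne bound to gold. Here the heteroatom is the amino nitrogen. By the drawing, C4-N2 forms while Au1-C4 breaks. In the end structure a new ring holds N2, C4, C5 and the pyridone carbons between them. Au1 sits on C5 with its phosphine, and N2 is now an ammonium nitrogen in that ring. The system is a cation with one charge, taken without a counterion. This is a single step of the cycle, from a complex treated as already formed.

The drawing leaves questions open. How far has N2 come at the top of the barrier? Does the gold leave C4 early or late? Does it slide onto C5 along the way? How much of the alkyne survives? Does the phosphine stay in line on the gold? What does the climb cost?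

Gold first. Au1-C4 moves from 2.27 Å in the starting form to 2.78 Å at the top of the barrier and to 3.09 Å in the final form. Au1-C5 passes from 2.35 Å through 2.11 Å at the top of the barrier to 2.07 Å. Now the incoming nitrogen. C4-N2 goes from 2.26 Å at the top of the barrier to 1.54 Å in the final form. Then the alkyne itself. C5-C4 moves from 1.23 Å through 1.26 Å at the top of the barrier to 1.33 Å. Next the bend at C5. The angle Au1-C5-C4 reads 108° at the top of the barrier, against 71° in the starting form and 129° in the final form. Last, the phosphine. At the top of the barrier the angle P3-Au1-C5 is 175°, in the final form 174°.

Now the energies. OrbMol v2 approximates ωB97M-V/def2-TZVPD, and a small network trained at this level on similar steps corrected its electronic energies. Zero-point energy is left out of the electronic energies. Gas-phase electronic energy is meant, measured from the starting minimum. The step faces a 19.9 kcal/mol barrier. The path was traced from a single starting conformer. The step ends 3.7 kcal/mol above its start.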